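`COC(=O)[C:9]1=[C:3](C)[CH2:4][S@:7](=O)[O:8][CH2:1]1>>COC(=O)[C:9]([C:3](C)=[CH2:4])=[CH2:1].O=[S:7]=[O:8]`

`C[C:3]1=[C:9](OC(F)(F)F)[CH2:1][O:8][S@:7](=O)[CH2:4]1>>C[C:3]([C:9](OC(F)(F)F)=[CH2:1])=[CH2:4].O=[S:7]=[O:8]`

Taken from left to right as drawn, each of the two reactions is a retro-hetero-Diels-Alder loss of sulfur dioxide from a sultine to a diene.

Only one thing separates the two structures: the group on C9, a methoxycarbonyl group in the methoxycarbonyl member and a trifluoromethoxy group in the trifluoromethoxy member. The first is attached through its carbonyl carbon, the second through its oxygen. On the left-hand side of each reaction stands one molecule, a ring of six atoms running C9, C3, C4, S7, O8, C1, with a double bond between C9 and C3 and a second oxygen on S7. On the right-hand side stand two molecules: an open-chain diene with methylene ends C1 and C4, and sulfur dioxide, built from S7, O8 and that second oxygen. The bond changes are the same in both reactions. C4-S7 breaks and C1-O8 breaks, which opens the ring and gives two separate molecules. C3-C9 drops to a single bond. C4-C3 rises to a double bond, C9-C1 rises to a double bond, and O8-S7 rises to a double bond. On both sides the changed group sits on C9, an atom whose bonds change. On the left, C9 has C1 and C3 as ring neighbours, C1 holds O8, and C4 lies one atom beyond C3. On the right, C9 is the diene carbon that carries the methylene end C1.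

Either member's reaction energy is a difference between the separate, relaxed molecules of the two sides: right-hand side less left-hand side; the four reaction energies are electronic energies, computed for the gas phase; the structures of reactants and products were optimised once, at B3LYP-D3(BJ)/def2-SVP, and both levels use them; two reaction energies within 1.0 kcal/mol of each other are too close to call; otherwise the more negative one is named as the lower.

The methoxycarbonyl member's reaction energy at B3LYP/def2-SVP amounts to 10.7 kcal/mol, the trifluoromethoxy member's to 8.6 kcal/mol: the trifluoromethoxy member is lower in reaction energy by 2.1 kcal/mol.

The reaction energies at B3LYP-D3(BJ)/def2-SVP are 16.9 kcal/mol (the methoxycarbonyl member) and 15.1 kcal/mol (the trifluoromethoxy member): the trifluoromethoxy member is lower in reaction energy by 1.8 kcal/mol.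

The difference, the trifluoromethoxy member's reaction energy less the methoxycarbonyl member's, is what a formal exchange would cost or give: the trifluoromethoxy member's reaction forwards together with the methoxycarbonyl member's backwards.

The methoxycarbonyl member's reaction energy shifts by +6.2 kcal/mol between B3LYP/def2-SVP and B3LYP-D3(BJ)/def2-SVP; the trifluoromethoxy member's shifts by +6.5 kcal/mol; the difference between the two changes by 0.3 kcal/mol, from -2.1 kcal/mol to -1.8 kcal/mol.

For this class the count runs over 306 pairs, which draw on 266 reactions: one reaction energy shifts by 7.6 kcal/mol and a pair's difference by 0.2 kcal/mol (median sizes); in eight pairs out of ten the difference changes by 0.7 kcal/mol at most; a lower member can be named at B3LYP/def2-SVP in 151 pairs: at B3LYP-D3(BJ)/def2-SVP the same member is lower in 142, the other in none, and the call is too close in 9; the pairs counted for the class include this pair.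

Looking ahead to the next pair of this class, the difference at B3LYP/def2-SVP is kept as the estimate at B3LYP-D3(BJ)/def2-SVP, with 0.7 kcal/mol either way covering eight cases out of ten; the ranking is kept in 142 of 151 ranked pairs; a difference changes by 0.2 kcal/mol in the median, a reaction energy on its own shifts by 7.6 kcal/mol: at least twice as much; agreement between the two settings is counted; the accuracy of either level is a separate matter.

This pair: a change of 0.3 kcal/mol in the difference, within the 0.7 kcal/mol that covers eight pairs in ten; the trifluoromethoxy member stays the lower member, at B3LYP/def2-SVP and at B3LYP-D3(BJ)/def2-SVP.

How often such an estimate holds was counted on some computed cases of the class; for further cases it may hold less often.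

The def2-SVP basis is too small for the bonds of oxidised sulfur. The reaction energies are better taken from ωB97M-V/def2-TZVP, which on the same geometries gives +10.6 kcal/mol for the methoxycarbonyl member and +8.7 kcal/mol for the trifluoromethoxy member.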